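The forecaster saw the structures and nothing more. It knew the bonds that change, the level, the medium and what was asked. It had no number from the calculation: no energy, no length, no charge. I begin where it began, with the drawing.

On the page the step is `CC[CH:2]=[N+:6]=[N-:7].C[C:9]#[C:8]c1ncco1>>CC[C@@H:2]1[N:6]=[N:7][C:9](C)=[C:8]1c1ncco1`. As drawn, from left to right, this step is a 1,3-dipolar cycloaddition of a diazo compound to an alkyne. Partner A is `CC[CH:2]=[N+:6]=[N-:7]`, which bears C2, N6 and N7, and partner B is `C[C:9]#[C:8]c1ncco1`, which bears C8 and C9.

I read the drawing atom by atom. C2 is the carbon end of the diazo group and carries an ethyl group. N6 is the middle nitrogen. N7 is the terminal nitrogen. C8 and C9 are the two carbons of the triple bond. C8 carries the oxazole ring. C9 carries a methyl group. C2-C8 forms. N7-C9 forms. The product has a five-membered ring made of C2, N6, N7, C9 and C8. C2-N6 drops to a single bond, and C8-C9 drops from a triple to a double bond.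

Now the forecaster's reasoning, as I follow it. The forecaster reasoned that C2 would be the nucleophilic end of the dipole and N7 the electrophilic end. It expected the oxazole ring to act as an acceptor on the alkyne. The forecaster argued that C8 should best stabilize developing charge through conjugation. It concluded that C2-C8 should be the shorter forming bond at the saddle point and N7-C9 the longer one. It guessed a length for each of them. The forecaster judged the dipole a good nucleophile and the alkyne somewhat activated. It guessed a value for the climb from the complex of the two partners. The forecaster expected a strong release of energy, with two pi bonds traded for two sigma bonds. It reasoned that the long forming bonds and that release of energy should place the saddle point early on the path.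

The forecast stops there. I turn to the calculation. For the energies, unless the sentence names something else, read every energy as electronic energy at ωB97M-V/def2-TZVP on geometries from B3LYP-D3(BJ)/def2-SVP in the gas phase and every barrier as measured from the complex of the two partners.

I start with the orbitals. Partner A brings the HOMO of partner A at -5.7 eV at B3LYP-D3(BJ)/def2-SVP, and partner B brings the HOMO of partner B at -6.4 eV at B3LYP-D3(BJ)/def2-SVP. How do the two pairings compare? The gap from the HOMO of partner A to the LUMO of partner B at B3LYP-D3(BJ)/def2-SVP, 4.6 eV, is smaller than the gap from the HOMO of partner B to the LUMO of partner A at B3LYP-D3(BJ)/def2-SVP, 5.2 eV.

Does the medium move the barrier? At B3LYP-D3(BJ)/def2-SVP, in electronic energy, the SMD (solvation model based on density) continuum model of acetonitrile in place of the gas phase moves the barrier, counted from the complex of the two partners, by 0.8 kcal/mol: the two values count as about the same. The other solvent gets the same test. At B3LYP-D3(BJ)/def2-SVP, in electronic energy, the SMD (solvation model based on density) continuum model of toluene in place of the gas phase moves the barrier, counted from the complex of the two partners, by 0.5 kcal/mol: the two values count as about the same.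

How high is the climb itself? I want the functionals side by side. On the geometries optimised at B3LYP-D3(BJ)/def2-SVP, the saddle point's and those of the minima on both sides, the barrier in electronic energy above the complex of the two partners in the gas phase comes to 13.6 kcal/mol at B3LYP-D3(BJ)/def2-SVP, 15.7 kcal/mol at M06-2X/def2-TZVP, 15.8 kcal/mol at ωB97X-D/6-311+G(d,p), 17.1 kcal/mol at ωB97X-D/def2-TZVP and 14.6 kcal/mol at ωB97M-V/def2-TZVP. The blind forecast of 17.0 kcal/mol for the barrier in electronic energy above the complex of the two partners at ωB97M-V/def2-TZVP//B3LYP-D3(BJ)/def2-SVP in the gas phase lies 2.4 kcal/mol over the calculated value.

Now the ends of the path. Between them the calculation has a reaction energy of -58.8 kcal/mol in electronic energy between the minima at the two ends of the path at ωB97M-V/def2-TZVP//B3LYP-D3(BJ)/def2-SVP in the gas phase. Does the path stop anywhere on the way? Along the path the bonds change in one stage.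

Next, the saddle point itself. I take the carbon-carbon contact. The optimised structure has C2-C8 measuring 2.29 Å at the transition state. The forecast of 2.22 Å for C2-C8 is 0.07 Å shorter than the calculated value and counts as a hit. I go on to the nitrogen-carbon contact. Here the saddle point has N7-C9 measuring 2.35 Å. The forecast of 2.50 Å for N7-C9 is 0.15 Å longer than the calculated value and counts as a hit. For scale I look at the closed ring, which has C2-C8 measuring 1.50 Å at the product end of the path and N7-C9 measuring 1.43 Å.

Lengths are one measure. I want a second one, and it needs a definition: by bond order is meant the Wiberg bond order in the IAO basis, by charge the IAO charge, at B3LYP-D3(BJ)/def2-SVP.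

I compare the two new contacts. The bond order of C2-C8 at the transition state, 0.27, and that of N7-C9, 0.23, are about the same. The bonds inside the partners come next. The saddle point carries a C2-N6 bond order of 1.34 at the transition state, a C8-C9 bond order of 2.41 and an N6-N7 bond order of 2.28.

Which way does charge go? Partner A has given up 0.14 e of charge at the transition state, and partner B has taken up 0.14 e of charge at the transition state. Atom by atom, the carbon end of partner A starts with a charge of -0.22 e on C2 at the reactant end of the path and then shows a charge of -0.12 e on C2 at the transition state. On partner B, the carbon bearing the oxazole ring starts with a charge of -0.09 e on C8 at the reactant end of the path and then shows a charge of -0.14 e on C8 at the transition state.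

How far have the new bonds come? C2-C8 has made 27% of its change in bond order, and N7-C9 has made 21% of its change in bond order. The two forming bonds have made 24% of their change in bond order on average. That leaves the place of the saddle point on the path: the blind forecast that the transition state would be early holds: the saddle point is early.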